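`Br[c:3]1o[cH:5][cH:8][cH:2]1.C[N:4]=[O:6]>>C[N:4]1[C@@H:5]2O[C@@:3](Br)([CH:2]=[CH:8]2)[O:6]1`

`CC[c:3]1o[cH:5][cH:8][cH:2]1.C[N:4]=[O:6]>>CC[C@:3]12O[C@H:5]([CH:8]=[CH:2]1)[N:4](C)[O:6]2`

The two reactions drawn here belong to one class: read from left to right, each is a hetero-Diels-Alder reaction of a diene with a heterodienophile.

The single change between the two structures is the group on C3: a bromine atom in the bromo member, an ethyl group in the ethyl member. Everything else in the drawings is the same. Each member starts from a furan, a five-membered ring of four carbons and one oxygen, with the group on C3, a carbon bonded to the ring oxygen. The four ring carbons, in the order C3, C2, C8, C5, make up the diene, with C2-C3 and C5-C8 drawn as double bonds. The partner in both is nitrosomethane, with a methyl group on N4 and N4-O6 drawn as a double bond. Two bonds form: C5-N4 and C3-O6. No bond breaks outright. C2-C3 drops to a single bond, C5-C8 drops to a single bond, N4-O6 drops to a single bond, and C8-C2 rises to a double bond. The changed group stands directly on a reacting atom: C3 is the carbon of the new C3-O6 bond. Each product is a bridged bicycle. A new six-membered ring runs through C3, C2, C8, C5, N4 and O6, and the furan oxygen links C3 and C5 as a bridge. C3 keeps its bromine or ethyl group and holds two oxygens.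

Electronic energy and the level B3LYP-D3(BJ)/def2-SVP hold for every barrier here; a barrier means, for both members, the height above the separated molecules; one set of geometries, from the gas phase, serves both media; at 1.0 kcal/mol or less a gap counts as too close to call.

In the gas phase the barrier is 13.8 kcal/mol for the bromo member and 11.1 kcal/mol for the ethyl member; the gap is 2.7 kcal/mol, and the lower barrier is the ethyl member's.

In a conductor-like polarizable continuum model of acetonitrile the calculation gives 12.8 kcal/mol for the bromo member and 10.3 kcal/mol for the ethyl member, a gap of 2.5 kcal/mol with the ethyl member as the lower.

Going from the gas phase to the conductor-like model of acetonitrile, the barrier of the bromo member moves by -1.0 kcal/mol, that of the ethyl member by -0.8 kcal/mol; the gap between the two, counted as the ethyl member's barrier less the bromo member's, changes from -2.7 kcal/mol to -2.5 kcal/mol, by 0.2 kcal/mol.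

Over 501 counted pairs, made of 513 reactions of this class, by size, the median move is 0.9 kcal/mol for a barrier and 0.6 kcal/mol for a gap, and eight gaps of ten move by 1.3 kcal/mol or less; the order that is called in the gas phase, in 350 pairs, stands in the conductor-like model of acetonitrile in 322, is turned round in none and is too close to call in 28; the count holds this pair too.

Turning to a further pair of the class, the gap in the conductor-like model of acetonitrile is usually found within 1.3 kcal/mol of the gap in the gas phase; a single barrier moves further, though by less than twice as much: 0.9 kcal/mol in the median against 0.6 kcal/mol; how true the continuum model is lies outside these numbers.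

The gap of this pair moves by 0.2 kcal/mol, which lies within the 1.3 kcal/mol of eight in ten; the order of the two holds, with the ethyl member the lower in the gas phase as in the conductor-like model of acetonitrile.

How often such an estimate holds was counted on some computed cases of the class; for further cases it may hold less often.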